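`COC(=O)c1ccc([C:1](=O)[O:2]/[CH:6]=[CH:8]\[C:3](C)=[O:9])cc1>>COC(=O)c1ccc([C:1](=O)[O:9]/[C:3](C)=[CH:8]\[CH:6]=[O:2])cc1`

`C[C:3](=[O:9])/[CH:8]=[CH:6]\[O:2][CH:1]=O>>C/[C:3]([O:9][CH:1]=O)=[CH:8]/[CH:6]=[O:2]`

Each of the two reactions drawn here, read from left to right, is a 1,5-shift of an acyl group between the two oxygens of an enol ester of a 1,3-dicarbonyl compound.

The single change between the two structures is the group on C1: the 4-(methoxycarbonyl)phenyl member carries there a benzene ring with a methyl ester group at the ring position opposite C1, and the hydrogen member carries a hydrogen atom. This group stands directly on a reacting atom. C1 gains one bond and loses one, and the group itself stays on C1 in both products. Each reactant is an enol ester. The acyl carbon C1 bears a carbonyl oxygen and is attached through O2 to the vinyl carbon C6. C6 is double-bonded to C8, and C8 is joined to the ketone carbon C3, which bears a methyl group and the carbonyl oxygen O9. The chain O2, C6, C8, C3, O9 links the two oxygens between which the acyl group shifts. In both reactions the new bond O9-C1 forms and O2-C1 breaks. Along the chain, O9-C3 drops to a single bond, C3-C8 rises to a double bond, C8-C6 drops to a single bond and C6-O2 rises to a double bond. The products are again enol esters, with the acyl group on O9. In them C3 carries the methyl group and O9 and is double-bonded to C8, and C6 is an aldehyde carbon with O2 as its carbonyl oxygen.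

Every barrier below is computed at B3LYP-D3(BJ)/def2-SVP in the gas phase; both kinds of energy are computed on one set of geometries, optimised at B3LYP-D3(BJ)/def2-SVP, with the harmonic frequencies from there; no lower barrier is named where the two lie within 1.0 kcal/mol; the two barriers have the same kind of zero: the reactant at its lowest located minimum; 298.15 K and 1 atm, ideal gas, are the conditions of the free energies. For the 4-(methoxycarbonyl)phenyl member the barrier in electronic energy is 18.9 kcal/mol, for the hydrogen member it is 14.5 kcal/mol; between the two lies a gap of 4.4 kcal/mol, the hydrogen member being the lower. The 4-(methoxycarbonyl)phenyl member comes to a barrier of 18.7 kcal/mol in free energy, the hydrogen member to one of 15.0 kcal/mol; the gap is 3.7 kcal/mol, and the lower barrier is the hydrogen member's. Between electronic energy and free energy the two barriers move by -0.2 kcal/mol (the 4-(methoxycarbonyl)phenyl member) and +0.5 kcal/mol (the hydrogen member); taken as the hydrogen member's barrier less the 4-(methoxycarbonyl)phenyl member's, the gap is -4.4 kcal/mol in electronic energy and -3.7 kcal/mol in free energy, a move of 0.7 kcal/mol. Over 311 counted pairs, made of 235 reactions of this class, the median size of a barrier's move is 0.6 kcal/mol, that of a gap's move 0.4 kcal/mol; 0.7 kcal/mol or less is the move of eight gaps in ten; the order that is called in electronic energy, in 175 pairs, stands in free energy in 148, is turned round in none and is too close to call in 27; the count takes in this pair too. As for a further pair of this class, what the gap is in electronic energy serves as the estimate in free energy, and eight of ten stay within 0.7 kcal/mol of that; the barriers themselves move somewhat further: 0.6 kcal/mol in the median against 0.4 kcal/mol, less than twice as far; the 0.7 kcal/mol comes from the spread of the gaps' moves and says nothing of the error of the harmonic treatment. This pair's own move of the gap, 0.7 kcal/mol, lies within the 0.7 kcal/mol that covers eight cases of ten; the pair's order holds: the hydrogen member has the lower barrier in electronic energy and in free energy.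

How often such an estimate holds was counted on some computed cases of the class; for further cases it may hold less often.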